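`COC(=O)[C:8](C#N)=[N+:6]=[N-:7].CCO[C:2]#[CH:5]`

Bonds to make: C8-C5 and N7-C2, with none to break outright, in `COC(=O)[C:8](C#N)=[N+:6]=[N-:7].CCO[C:2]#[CH:5]>>CCO[C:2]1=[CH:5][C@@:8](C#N)(C(=O)OC)[N:6]=[N:7]1`. The step drawn here, read from left to right, is a 1,3-dipolar cycloaddition of a diazo compound to an alkyne. The diazo partner is `COC(=O)[C:8](C#N)=[N+:6]=[N-:7]`: its diazo carbon C8 carries a methyl ester group and a cyano group, N6 has the formal plus charge and N7, at the end of the chain, the formal minus charge. The alkyne is `[CH:5]#[C:2]OCC`, a terminal alkyne: C2 carries the ethoxy group through its oxygen, and C5 carries one hydrogen. Note the orientation as drawn: the diazo carbon bonds to the alkyne end with the hydrogen, and the end nitrogen bonds to the alkyne end with the ethoxy group. C8-N6 drops to a single bond, and C5-C2 goes from triple to double. The product is `CCO[C:2]1=[CH:5][C@@:8](C#N)(C(=O)OC)[N:6]=[N:7]1`, a five-membered ring of C8, N6, N7, C2 and C5 with no formal charges. In it C8 is a ring carbon with no hydrogen, holding the ester group and the cyano group, and it is drawn with one defined configuration. The structures are the gas-phase ones throughout, and a solvent model is laid on them in single-point calculations; the barriers told here are electronic energies, all at B3LYP-D3(BJ)/def2-SVP; every barrier is taken from the separated molecules. This step's barrier is 19.9 kcal/mol in a conductor-like polarizable continuum model of acetonitrile and 18.5 kcal/mol in the SMD (solvation model based on density) continuum model of acetonitrile: the change of model shifts the barrier by -1.4 kcal/mol. Looking at all 520 counted steps of this class, the shifts centre on a median of -0.8 kcal/mol, with eight of ten inside -1.3 kcal/mol to -0.2 kcal/mol; this step, itself counted, lies below that span. For a further step that belongs to this class, the class's rule gives that step's barrier in the SMD model of acetonitrile as the one in the conductor-like model of acetonitrile less 0.8 kcal/mol; the margin on that is 0.6 kcal/mol, the span's greatest distance from the median; the margin speaks of the shift alone and leaves open whether either model is right; with 0.6 kcal/mol of margin on 0.8 kcal/mol, eight cases of ten share the sign of the shift, while its size runs from -1.3 kcal/mol to -0.2 kcal/mol. Taking this step as the case, 19.9 kcal/mol less 0.8 kcal/mol is 19.1 kcal/mol, while the SMD model of acetonitrile gives 18.5 kcal/mol; the two lie 0.6 kcal/mol apart, inside the margin; the barrier in the conductor-like model of acetonitrile, left as it is, lies 1.4 kcal/mol from the value computed in the SMD model of acetonitrile; the margin goes by the span's longer side, so a step past the end that lies nearer the median may still be inside it.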